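Bonds to make and break in `[H]/N=[C:8](/N)[N:2](N)/[CH:6]=[N:1]/[H]>>[H]/N=[C:8](/N)[NH:1]/[CH:6]=[N:2]/N`: C8-N1 has to form, N2-C8 has to break. A class here gathers steps in which the same bonds change; in this step a carbon-nitrogen bond forms, a carbon-nitrogen bond breaks, a carbon-nitrogen single bond becomes a double bond and a carbon-nitrogen double bond becomes a single bond; its fellow members are steps that start from one molecule, from two public data sets, recomputed here. The class takes in which changing bonds share an atom and leaves out all else in a structure; in size the members go up to 9 non-hydrogen atoms.

The reactant is an open chain of seven non-hydrogen atoms with no formal charge. Its central atom is N2, a nitrogen with three single bonds: one to C8, one to C6 and one to a terminal amino group. C8 is the carbon of a three-nitrogen unit: beyond N2 it carries an amino group and a double bond to a nitrogen bearing one hydrogen. C6 bears one hydrogen and a double bond to N1, and N1 bears one hydrogen of its own at the end of the chain. C8 and N1 stand three bonds apart by way of N2 and C6. At the saddle point these reacting atoms, C8, N2, C6 and N1, form a ring of four atoms. In the same step N2-C6 rises to a double bond and C6-N1 drops to a single bond. The product is an open-chain isomer, and what is new in it is C8-N1: N1 now bears C8, C6 and its hydrogen, while N2 bears its amino group and the double bond to C6.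

Both barriers are electronic energies in the gas phase, counted from the minimum at the reactant end of the path, on geometries from B3LYP-D3(BJ)/def2-SVP. The barrier of this step: 56.9 kcal/mol at M06-2X/def2-TZVP; 55.3 kcal/mol at ωB97M-V/def2-TZVP; the move, -1.6 kcal/mol. Its class, 83 steps computed alike, has a median of -1.7 kcal/mol for that change, with eight of ten from -2.7 kcal/mol to -1.2 kcal/mol: this step lies inside that span. For a next step computed alike expect the barrier at ωB97M-V/def2-TZVP within 1.0 kcal/mol of its barrier at M06-2X/def2-TZVP plus the class's median: eight of ten or more of the counted steps lay inside. If nothing is added, this step's barrier at M06-2X/def2-TZVP is 1.6 kcal/mol off the one at ωB97M-V/def2-TZVP; the class's median added gives a sum of 55.2 kcal/mol, 0.1 kcal/mol away: within the allowance. This step belongs to the 83 steps counted.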